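At the reactant end of the path, before any bond has started to change, two molecules are each still whole. The step as drawn is `CN=[C:8]=[N:3]C.N#Cc1cccc([C:9](=[O:6])[OH:2])c1>>C/N=[C:8](/[NH:3]C)[O:6][C:9](c1cccc(C#N)c1)=[O:2]`. As drawn, from left to right, this step is an addition of a carboxylic acid to a carbodiimide over a ring of six, giving the O-acylisourea.

What does the first molecule hold? It is `CN=[C:8]=[N:3]C`. Its carbon, C8, is joined by two double bonds to two nitrogens, and N3 is one of them. Each nitrogen bears one methyl group. C8 bears no hydrogen and no group of its own: its only neighbours are the two nitrogens.

What does the second molecule hold? It is `N#Cc1cccc([C:9](=[O:6])[OH:2])c1`, a benzene ring with two groups on it, a carboxyl group and a cyano group, with one ring carbon between them. In the carboxyl group, C9 is joined to the ring, to O6 by a double bond and to O2 by a single bond. O2 carries H2, the one hydrogen that moves in this step. As drawn, the cyano group stays as it is.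

Which bonds form and which break? Two bonds form and one breaks. H2 leaves O2, which means that O2-H2 breaks, and it arrives on N3, where N3-H2 forms. The second new bond joins the two molecules: C8-O6 forms.

What becomes of the bonds between these atoms that stay in place? N3-C8 drops to a single bond. O6-C9 drops to a single bond. C9-O2 rises to a double bond. The two oxygens of the carboxyl group trade places in the drawing: O2, which held the hydrogen, ends as the carbonyl oxygen, and O6, the carbonyl oxygen of the acid, ends as the link between C9 and C8.

What stands at the reacting atoms in the product? The product is `C/N=[C:8](/[NH:3]C)[O:6][C:9](=[O:2])c1cccc(C#N)c1`. C8 now has three neighbours: N3, O6 and the second nitrogen, which keeps its double bond to C8 and its methyl group. N3 bears its methyl group and the former H2. C9 remains joined to the benzene ring, which still carries the cyano group.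

Counted from the complex of the two partners, the energies are electronic, at B3LYP-D3(BJ)/def2-SVP in the gas phase; how far a bond has come is measured by the share made of its change in Wiberg bond order from end to end of the path. The step has a barrier of 13.5 kcal/mol and a reaction energy of -5.5 kcal/mol. The saddle point in numbers: N3-H2 1.12 Å (bond order 0.61), C8-O6 2.13 Å (bond order 0.21) and O2-H2 1.42 Å (bond order 0.26).

The 47 steps of its class, computed alike, have a median of 48% for how far the three forming and breaking bonds have come at the saddle point, and eight of ten lie between 43% and 51%; here it is 52% on the mean: this step lies at the upper edge of that span, within a point of its end. Up to a reaction energy of -5.9 kcal/mol, their median, these steps make up the more downhill half, with saddle points at a median of 47%; the other half at 50%: in this class the bonds have come less far at the saddle points of the more downhill steps; this step is of the less downhill half. Three classes computed alike, in the order of their median reaction energies, each with that median and with the median of how far the bonds have come at its saddle points: a loss of carbon dioxide from a dioxazolone to an isocyanate (the Lossen type), 259 steps: -46.1 kcal/mol, 45%; a [2+2] cycloaddition of two ketenes to a 4-alkylidene beta-lactone (the diketene type), 119 steps: -30.8 kcal/mol, 33%; this step's class, 47 steps: -5.9 kcal/mol, 48%. A next step of this step's class has 5 points to allow for around the class's median: eight of ten or more of its steps keep within that; less far the more downhill that next step is.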